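You asked: what can `NC(=O)O` do with `C=C=CC`, and how high do the barriers come out?

Let us take it slowly, beginning with the drawings. In `N[C:5](O)=[O:1]` the carbon C5 carries an amino group, a hydroxyl group and a doubly bonded oxygen, labelled O1 here. The form `N[C:5](=O)[OH:3]` is the same molecule with the hydroxyl oxygen labelled O3. In `C=[C:6]=[CH:9]C` the central carbon C6 is doubly bonded to a methylene end and to C9. C9 bears a methyl group and one hydrogen. The amino group stays on C5 in both products, the methyl group stays on C9, and the methylene end stays on C6.

Now the fork. Both channels join C5 to C6 and join C9 to an oxygen of the acid. They differ in which oxygen that is.

Channel 2 is drawn as `N[C:5](O)=[O:1].C=[C:6]=[CH:9]C>>C=[C:6]1[C:5](N)(O)[O:1][CH:9]1C`. Here C6-C5 forms and C9-O1 forms, while C5-O1 drops to a single bond and C9-C6 drops to a single bond. The product `C=[C:6]1[CH:9](C)[O:1][C:5]1(N)O` holds a four-membered ring with an oxygen in it. The methylene end sits outside that ring on C6, and C5 carries both the amino and the hydroxyl group.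

Channel 1 is drawn as `N[C:5](=O)[OH:3].C=[C:6]=[CH:9]C>>C=[C:6]([C:5](N)=O)[CH:9](C)[OH:3]`. Here C6-C5 forms and C9-O3 forms, C5-O3 breaks, and C9-C6 drops to a single bond. The product `C=[C:6]([C:5](N)=O)[CH:9](C)[OH:3]` is an open chain: O3 sits on C9 as a hydroxyl group, and C5 keeps its amino group and its doubly bonded oxygen.

From these structures the forecaster reasoned that channel 2 would only trade two pi bonds for two sigma bonds. The forecaster reasoned that channel 1 would need a sigma bond of the acid to break within a tight ring of four atoms. The forecaster argued that this rupture would demand far more than rearranging two pi bonds. The forecaster thought that the relaxed open product would be unable to rescue such a transition state. The forecaster judged that channel 2 would have the lower barrier. It guessed a figure for the gap between the two barriers.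

The energies are the RGD1 data set's own, at B3LYP-D3/TZVP; the set assigned each saddle point to its reaction with a trained classifier and reports no path followed from any of them at a DFT level; bond orders and charges are ours, at B3LYP-D3(BJ)/def2-SVP on the data set's geometries. What follows is electronic energy at B3LYP-D3/TZVP in the gas phase wherever nothing else is named, with each barrier counted from the separate reactants, each as the data set optimised it on its own.

The blind forecast that channel 2 would have the lower barrier does not hold: the barrier in electronic energy at B3LYP-D3/TZVP in the gas phase (above the separate reactants, each as the data set optimised it on its own) on channel 2, 55.1 kcal/mol, is higher than that on channel 1, 50.6 kcal/mol. As to the size of the gap, the blind forecast of 12.0 kcal/mol for the gap by which channel 2 would lie below the other, both barriers taken in electronic energy at B3LYP-D3/TZVP in the gas phase (above the separate reactants, each as the data set optimised it on its own), came out 16.5 kcal/mol too large.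

In the calculation, the barrier in electronic energy at B3LYP-D3/TZVP in the gas phase (above the separate reactants, each as the data set optimised it on its own) of channel 2 lies 4.5 kcal/mol above that of channel 1. No winner is named among these channels: the data set holds further channels from this reactant that are not told here.

Now to the saddle points themselves. At each one the reacting atoms form a ring of four atoms: C5, C6, C9 and O1 in channel 2, and C5, C6, C9 and O3 in channel 1. The bond orders are of Wiberg's kind, in the IAO basis and the charges are IAO charges, at B3LYP-D3(BJ)/def2-SVP on the data set's geometries.

Look at channel 2: the saddle point has lengths of 2.03 Å for C6-C5 and 1.97 Å for C9-O1 at the transition state of channel 2. The transition state of channel 2 is early.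

Turn then to channel 1, where the saddle point has lengths of 1.75 Å for C6-C5 and 2.08 Å for C9-O3 and 1.59 Å for C5-O3 at the transition state of channel 1. The transition state of channel 1 is central. Within that structure, at the transition state of channel 1, C9-O3 is less advanced than C6-C5. Likewise, at the transition state of channel 1, C6-C5 is further along than C5-O3. Of the two bonds to O3, C9-O3 at the transition state of channel 1, 2.08 Å, is longer than C5-O3, 1.59 Å.

For the two products drawn above, the reaction energy in electronic energy at B3LYP-D3/TZVP in the gas phase (between the molecules of the two sides, each as the data set optimised it on its own) on channel 1, -24.6 kcal/mol, is lower than that on channel 2, 4.4 kcal/mol.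

Set the two saddle points side by side at the bond that both channels make: C6-C5 at the transition state of channel 2, 2.03 Å, is longer than that bond at the transition state of channel 1, 1.75 Å.

Does the C6-C5 distance at the transition state go along with the barrier in this pair?

In this pair the lower barrier in electronic energy at B3LYP-D3/TZVP in the gas phase goes with the shorter C6-C5 distance at the transition state.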